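The two reactants are `[O:3]=[C:8](O)O` and `C=[C:7]=[CH:1][OH:9]`. In the first, carbon C8 carries two hydroxyl groups and a double bond to O3. In the second, C7 is the middle carbon of a chain of three carbons with two cumulated double bonds. On one side it holds a terminal methylene group, on the other C1, which bears one hydrogen and the hydroxyl group made of O9 and H9. The product `C=[C:7]([CH:1]=[O:9])[C:8](O)(O)[OH:3]` keeps the methylene group on C7. C8 now carries three hydroxyl groups, and C1 with O9 has become an aldehyde group. Read from the drawings, C8-C7 forms, O3-H9 forms and O9-H9 breaks. C7-C1 drops to a single bond, C1-O9 rises to a double bond, and C8-O3 drops to a single bond. The atoms C7, C8, O3, H9, O9 and C1 close a ring of six, so the hydrogen can pass from one oxygen to the other inside that ring.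

The forecaster reasoned that the two hydroxyl groups on C8 push electron density into the carbonyl group, and it reasoned that C8 is therefore a reluctant electrophile. The forecaster argued that making the carbon with three hydroxyl groups costs energy, and that the aldehyde formed on the other side should repay only part of it. From this the forecaster concluded that the new carbon-carbon bond would have to be far developed at the saddle point, which should then lie late. The forecaster thought that the attack of C7 on C8 would make O3 a stronger base and the hydroxyl group on O9 a stronger acid. The hydrogen was therefore expected to move only afterwards, in a second phase beyond the saddle point.

Two conventions are needed for following the path: unless something else is named, an energy here is an electronic energy at B3LYP-D3(BJ)/def2-SVP in the gas phase, and a barrier is counted from the complex of the two partners, and the bond orders are of Wiberg's kind, in the IAO basis. The place to look at is the top of the profile, with the carbon-carbon distance and the position of H9 between its two oxygen atoms: 42% into the stretch of the path in which the bonds change, the electronic energy at B3LYP-D3(BJ)/def2-SVP in the gas phase stands at 33.4 kcal/mol above the complex of the two partners; C8-C7 is 2.02 Å long (bond order 0.42), O3-H9 is 1.29 Å long (0.36), O9-H9 is 1.13 Å long (0.50). The calculation gives a 33.4 kcal/mol barrier in electronic energy above the complex of the two partners at B3LYP-D3(BJ)/def2-SVP in the gas phase. On the same geometries the second method gives a 35.9 kcal/mol barrier in electronic energy above the complex of the two partners at ωB97M-V/def2-TZVP//B3LYP-D3(BJ)/def2-SVP in the gas phase. On the height, the blind forecast of 29.0 kcal/mol for the barrier in electronic energy above the complex of the two partners at B3LYP-D3(BJ)/def2-SVP in the gas phase came out 4.4 kcal/mol too low. On the location of the saddle point, the blind forecast that the transition state would be late does not hold: judged by how far the bond changes have come, the transition state is central.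

What remains is the course of the three bonds relative to one another. On the sequence, the forecast that C8-C7 would change before O9-H9 along the path stays open: the calculation does not settle it. For the two bonds to H9 the calculation finds that at the transition state, O3-H9 and O9-H9 are about equally far along. On the profile as a whole, the blind forecast that the path would run in two stages does not hold: the path has a single stage. The product end of the path shows where H9 has settled and what length the carbon-carbon bond has reached: 98% into the stretch of the path in which the bonds change, the electronic energy at B3LYP-D3(BJ)/def2-SVP in the gas phase stands at 3.3 kcal/mol above the complex of the two partners; C8-C7 is 1.59 Å long (bond order 0.89), O3-H9 is 0.98 Å long (0.74), O9-H9 is 1.64 Å long (0.13).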